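The bonds to be made and broken are read from the reaction as drawn: `C/[N:9]=[C:8](\c1ccncc1)[N:5]=[N+:6]=[N-:3]>>C[n:9]1[c:8](-c2ccncc2)[n:5][n:6][n:3]1`. The step drawn here, read from left to right, is an azide-tetrazole ring closure. The one bond to be made is N9-N3, and the drawing shows none broken outright between the labelled atoms. On the reactant side stands an open-chain imidoyl azide, in which C8 carries a double bond to N9 and a single bond to N5, the inner end of a chain of three nitrogen atoms, N5, N6 and N3. This chain bears two formal charges, plus on N6 and minus on the terminal N3, while N9 bears none. Across N9-C8 the drawing places the methyl group on N9 trans to the azide chain, and a pyridine ring sits on C8, attached through the ring carbon opposite its own nitrogen. On the product side stands a single neutral tetrazole, whose five-membered ring contains N9, C8, N5, N6 and N3 and closes at the new N9-N3 bond. The formal charges of the chain are gone. Written with alternating single and double bonds, this ring has two changes at C8: N9-C8 drops to a single bond, and C8-N5 rises to a double bond; next to these, N5-N6 drops to a single bond. Geometries, harmonic frequencies and energies are all computed at B3LYP-D3(BJ)/def2-SVP in the gas phase; the two reaction energies told here are taken between the reactant and the product, each at its lowest located minimum, as the product side's energy less the reactant side's; the class is one in which one molecule becomes another; 298.15 K, every species an ideal gas at 1 atm. In electronic energy the reaction energy is -17.8 kcal/mol, in free energy -15.2 kcal/mol: this step's correction comes to +2.6 kcal/mol. By itself the entropy term is +1.6 kcal/mol: no molecule is gained or lost, so little free motion is traded for vibration or back; beside the entropy term stands +1.0 kcal/mol of zero-point energy and thermal enthalpy. Whatever the class, over 14,077 computed steps in which one molecule becomes another, the largest with 26 non-hydrogen atoms, the middle one of the corrections is 0.0 kcal/mol; four in five stay between -1.7 kcal/mol and +2.8 kcal/mol; where no class is known, nothing is added to the electronic reaction energy; keep a margin of 2.8 kcal/mol. For the 401 steps counted in this class alone the correction has a median of +2.2 kcal/mol and spans +1.9 kcal/mol to +2.7 kcal/mol in four cases of five; the step told here stands inside that range. For a further step of the class: add 2.2 kcal/mol to its electronic reaction energy to obtain the one in free energy; margin 0.5 kcal/mol, that range's farthest reach from its median; the margins told here describe the correction's spread, not the reaction energy's accuracy. Worked on this step, the rule by the count of molecules keeps -17.8 kcal/mol; computed: -15.2 kcal/mol; 2.6 kcal/mol apart, inside the count's margin of 2.8 kcal/mol. By the class's median, -17.8 kcal/mol plus 2.2 kcal/mol, the estimate for this step is -15.6 kcal/mol: a gap of 0.4 kcal/mol to the computed -15.2 kcal/mol, inside the class's margin of 0.5 kcal/mol; the nearer estimate is the class's.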